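What does swapping the 3-chlorophenyl ring for an oxazol-2-yl ring do to the barrier when methyl azide adds to the alkyne?

Start with what is drawn. The oxazol-2-yl member is `C[N:2]=[N+:9]=[N-:3].c1coc([C:1]#[CH:8])n1>>C[n:2]1[n:9][n:3][c:1](-c2ncco2)[cH:8]1`. The azide `C[N:2]=[N+:9]=[N-:3]` carries its methyl group on N2, while N3 is its bare end. In the alkyne `[CH:8]#[C:1]c1ncco1`, C8 is the terminal carbon with its hydrogen, and C1 carries the oxazol-2-yl ring. The other member has the alkyne `[CH:8]#[C:1]c1cccc(Cl)c1`, with a 3-chlorophenyl ring on C1. Two bonds form in each: N2 closes onto C8, and N3 closes onto C1. The group that varies therefore sits directly on a reacting atom.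

The forecaster reasoned that the main stabilizing interaction would be donation from the azide into the empty orbital of the alkyne. It expected a lower empty orbital to strengthen that donation. It judged that the 3-chlorophenyl ring would withdraw only weakly. The forecaster thought that the oxazol-2-yl ring would pull electron density out of the triple bond much more strongly and would lower that orbital. It expected the oxazol-2-yl member to have the lower barrier and expected a gap typical of going from a nearly neutral ring to a clearly electron-poor one.

The level is ωB97M-V/def2-TZVP//B3LYP-D3(BJ)/def2-SVP in the gas phase, the energies are given in electronic energy and a barrier is counted from the separated molecules, unless something else is named. For the ordering of the two members, the blind forecast that the oxazol-2-yl member would have the lower barrier holds: the barrier in electronic energy above the separated molecules at ωB97M-V/def2-TZVP//B3LYP-D3(BJ)/def2-SVP in the gas phase for the 3-chlorophenyl member, 20.1 kcal/mol, is higher than that for the oxazol-2-yl member, 18.5 kcal/mol. Side by side, the barrier in electronic energy above the separated molecules at ωB97M-V/def2-TZVP//B3LYP-D3(BJ)/def2-SVP in the gas phase of the 3-chlorophenyl member lies 1.6 kcal/mol above that of the oxazol-2-yl member. The blind forecast of 1.8 kcal/mol for the gap by which the oxazol-2-yl member would lie below the other, both barriers taken in electronic energy above the separated molecules at ωB97M-V/def2-TZVP//B3LYP-D3(BJ)/def2-SVP in the gas phase, came out 0.2 kcal/mol too large, which counts as a hit.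

Now turn to each transition state. The varied ring sits on C1. The bond to ask about next is N3-C1, with N2-C8 beside it. N3-C1 at the transition state of the oxazol-2-yl member, 2.30 Å, is longer than N2-C8, 2.12 Å. N3-C1 at the transition state of the 3-chlorophenyl member, 2.28 Å, is longer than N2-C8, 2.14 Å.

Bond orders come in next, and the bond orders are of Wiberg's kind, in the IAO basis, at B3LYP-D3(BJ)/def2-SVP. N2-C8 and N3-C1 are about equally far along at the transition state of the oxazol-2-yl member, and at the transition state of the 3-chlorophenyl member, N2-C8 and N3-C1 are about equally far along. Member against member, the two members are about the same in the N2-C8 distance, the N3-C1 distance, the share of its change in bond order that N2-C8 has made and the share of its change in bond order that N3-C1 has made, all at the transition state. Along the path, the transition state is early in both members.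

The oxazol-2-yl member ends at `Cn1cc(-c2ncco2)nn1`, and the 3-chlorophenyl member ends at `Cn1cc(-c2cccc(Cl)c2)nn1`. At that end of the step, the reaction energy in electronic energy between the separate, relaxed molecules of the two sides at ωB97M-V/def2-TZVP//B3LYP-D3(BJ)/def2-SVP in the gas phase for the 3-chlorophenyl member, -76.5 kcal/mol, is higher than that for the oxazol-2-yl member, -79.3 kcal/mol. For a second pair of barriers, the barrier in electronic energy above the separated molecules at B3LYP-D3(BJ)/def2-SVP in the gas phase for the oxazol-2-yl member, 13.6 kcal/mol, is lower than that for the 3-chlorophenyl member, 14.7 kcal/mol.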